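I need the bonds that change in `CCC(=O)[C@:6]1(C)[CH:7]=[CH:4][CH2:1][S:3]1(=O)=O>>CCC(=O)/[C:6](C)=[CH:7]/[CH:4]=[CH2:1].O=[S:3]=O`. C6-S3 breaks. C1-S3 breaks. No new bond joins two atoms that were apart. C6-C7 rises to a double bond, C4-C1 rises to a double bond, and C7-C4 drops to a single bond. I read the ring as drawn: five atoms, the sulfur with its two oxygens, then C1, C4, C7 and C6. C6 carries a methyl group and the carbonyl carbon of the ketone. C1 is a plain methylene. The two carbons that lose sulfur are different carbons, then. As drawn, from left to right, this step is a cheletropic loss of sulfur dioxide from a 3-sulfolene to a diene. The sulfur leaves with both its oxygens, and a chain of four carbons stays behind: C6, C7, C4, C1.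

I take the saddle point and the minima on both sides as optimised at B3LYP-D3(BJ)/def2-SVP, in gas phase. Every other level here is a single point on those geometries. Two questions are open. How high is the barrier at each level? What does the reaction energy come to at each?

Energies are given in electronic energy at B3LYP-D3(BJ)/def2-SVP in the gas phase, unless something else is named, and a barrier is counted from the reactant at its lowest located minimum. I begin at the geometry's own level. The calculation gives a barrier in electronic energy above the reactant at its lowest located minimum at B3LYP-D3(BJ)/def2-SVP in the gas phase that comes to 19.3 kcal/mol. For the step as a whole I write down a reaction energy in electronic energy between the separate, relaxed molecules of the two sides at B3LYP-D3(BJ)/def2-SVP in the gas phase that comes to 5.5 kcal/mol.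

Next I take the first single point. Its name differs from that of the geometry's own level in the basis set alone. There I find a barrier in electronic energy above the reactant at its lowest located minimum at B3LYP-D3(BJ)/6-31G(d)//B3LYP-D3(BJ)/def2-SVP in the gas phase that comes to 21.7 kcal/mol. The step as a whole comes with a reaction energy in electronic energy between the separate, relaxed molecules of the two sides at B3LYP-D3(BJ)/6-31G(d)//B3LYP-D3(BJ)/def2-SVP in the gas phase that comes to 7.3 kcal/mol. In electronic energy in the gas phase, the change from B3LYP-D3(BJ)/def2-SVP to B3LYP-D3(BJ)/6-31G(d)//B3LYP-D3(BJ)/def2-SVP raises the barrier, counted from the reactant at its lowest located minimum, by 2.4 kcal/mol.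

Now I turn to the second single point. Here the functional and the basis set both differ from those of the geometry's own level. This single point brings a barrier in electronic energy above the reactant at its lowest located minimum at M06-2X/6-311+G(d,p)//B3LYP-D3(BJ)/def2-SVP in the gas phase that comes to 28.5 kcal/mol. For the whole step it brings a reaction energy in electronic energy between the separate, relaxed molecules of the two sides at M06-2X/6-311+G(d,p)//B3LYP-D3(BJ)/def2-SVP in the gas phase that comes to 11.4 kcal/mol. In electronic energy in the gas phase, the change from B3LYP-D3(BJ)/def2-SVP to M06-2X/6-311+G(d,p)//B3LYP-D3(BJ)/def2-SVP raises the barrier, counted from the reactant at its lowest located minimum, by 9.2 kcal/mol.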